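`N#Cc1cccc([C:6](=[CH2:4])[N-:5][N+:8]#[C:1]c2ccccc2)c1`

Which bonds have to be made and broken among C1, C4, N5, C6 and N8 in `N#Cc1cccc([C:6](=[CH2:4])[N-:5][N+:8]#[C:1]c2ccccc2)c1>>N#Cc1cccc([C:6]2=[N:5][N:8]=[C:1](c3ccccc3)[CH2:4]2)c1`? The step drawn here, read from left to right, is a 1,5-electrocyclisation of an N-vinyl nitrile imine. One new bond has to be made, C1-C4, and the drawing shows none that has to be broken outright: the other three changes are changes of bond order.

The reactant is an open chain that holds both ends of the new bond. At one end stands C4, a methylene end with two hydrogens, joined by a double bond to C6. C6 carries a benzene ring with a cyano group meta to the point of attachment, and its remaining bond goes to N5. N5 bears the formal negative charge and is joined by a single bond to N8. N8 bears the formal positive charge and is joined by a triple bond to C1. At the other end of the chain stands C1, which carries a plain phenyl ring. The two benzene rings and the cyano group stay as drawn.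

C1-C4 forms and closes the chain on itself. N5-C6 rises to a double bond. C6-C4 drops to a single bond. C1-N8 gives up one of its three bonds and stands as a double bond in the product.

The product is a five-membered ring with the two nitrogens next to each other and both formal charges gone. C4 is now a ring methylene between C1 and C6, and each of these two carbons carries its aryl ring and a double bond to nitrogen.

On geometries from B3LYP-D3(BJ)/def2-SVP throughout: electronic energies in the gas phase, with barriers from the reactant at its lowest located minimum. At M06-2X/def2-TZVP this step's barrier is 18.2 kcal/mol, at ωB97M-V/def2-TZVP 13.3 kcal/mol: a move by -4.9 kcal/mol. In its class, 99 steps computed alike, the same change comes to -4.1 kcal/mol in the median and to between -5.1 kcal/mol and -3.7 kcal/mol in eight of ten: this step lies inside that span. For a next step of this class computed alike: add the class's median to the barrier at M06-2X/def2-TZVP and allow for 1.0 kcal/mol: in eight of ten or more of these steps the sum lay that near the barrier at ωB97M-V/def2-TZVP. This step's own sum, 14.1 kcal/mol, misses its barrier at ωB97M-V/def2-TZVP by 0.8 kcal/mol: within the allowance; with nothing added the two barriers lie 4.9 kcal/mol apart; this step is itself among the 99 steps counted.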